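Bonds to deal with in `COC(OC)c1cc[c:1]([N+:9]#[C-:3])cc1>>COC(OC)c1cc[c:1]([C:3]#[N:9])cc1`: C1-C3 has to form and C1-N9 has to break. The step drawn here, read from left to right, is a rearrangement of an isocyanide to a nitrile.

Reactant, atom by atom. C1 is one carbon of a six-membered carbon ring, a benzene ring, and it bears no hydrogen. Its substituent is the isocyano group, attached through N9. N9 carries a formal plus charge and C3 a formal minus charge, and these two atoms are joined by a triple bond, drawn as a triple bond on both sides of the arrow. C3 is the terminal atom of the reactant: N9 is its sole neighbour, and it bears no hydrogen. C1 and C3 are therefore two bonds apart as drawn, with N9 between them.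

Para to C1 stands the other ring substituent, a carbon bearing one hydrogen and two methoxy groups, which makes the molecule a dimethyl acetal. The four remaining ring carbons bear one hydrogen each. The acetal carbon, its methoxy groups and the ring hydrogens carry no labels, and they are drawn alike in reactant and product. The reacting atoms are C1, C3 and N9, and the molecular formula stays as it was: one bond forms, one breaks, and nothing enters or leaves.

The product has one new bond, C1-C3: C1 now bears the cyano group through C3, C3 bears C1 and the triple bond to N9, N9 is the terminal atom, and both formal charges are gone.

Geometries from B3LYP-D3(BJ)/def2-SVP; on them electronic energies in the gas phase, barriers from the reactant at its lowest located minimum. The barrier of this step: 42.2 kcal/mol at B3LYP-D3(BJ)/def2-SVP; 39.4 kcal/mol at B3LYP-D3(BJ)/def2-TZVP; the move, -2.8 kcal/mol. The 192 steps of its class computed alike show -2.8 kcal/mol in the median for that change, eight of ten between -3.4 kcal/mol and -2.5 kcal/mol: this step lies inside that span. The barrier at B3LYP-D3(BJ)/def2-SVP with the class's median added came within 0.6 kcal/mol of the barrier at B3LYP-D3(BJ)/def2-TZVP in eight of ten or more of these steps: allow for as much on a next step of the class. On this step itself 42.2 kcal/mol with the median added gives 39.4 kcal/mol, 0.0 kcal/mol from the 39.4 kcal/mol at B3LYP-D3(BJ)/def2-TZVP: within that allowance.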